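In `CCC/[CH:9]=[N+:4]1/CCC(=O)[N-:2]1`, C9 carries a propyl group and a hydrogen and is double-bonded to the ring nitrogen N4, which bears the positive formal charge. N4 is joined to N2, which bears the negative formal charge and stands next to the carbonyl group of the five-membered ring. In `C[CH:1]=[O:7]`, C1 carries a methyl group and a hydrogen and is double-bonded to O7.

The step as drawn is `CCC/[CH:9]=[N+:4]1/CCC(=O)[N-:2]1.C[CH:1]=[O:7]>>CCC[C@@H:9]1[N:4]2CCC(=O)[N:2]2[O:7][C@H:1]1C`. Two bonds form: C9-C1 and N2-O7. C9-N4 drops to a single bond, and so does C1-O7. The product holds two five-membered rings that share both nitrogens.

As drawn, from left to right, this step is a 1,3-dipolar cycloaddition of an azomethine imine to a carbonyl group. This way round is one of two ways in which these two partners could add; calculation alone does not settle which way such partners take in an experiment.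

The saddle point, which has the endo shape, and the minima on both sides were optimised at B3LYP-D3(BJ)/def2-SVP. Every other level here is a single point on those geometries.

How high is the barrier at the geometry's own level? Unless something else is named, barriers are counted from the separated molecules and given in electronic energy, in the gas phase, at B3LYP-D3(BJ)/def2-SVP. In the calculation, the climb to the saddle point comes to a barrier of 21.7 kcal/mol at B3LYP-D3(BJ)/def2-SVP in the gas phase, in electronic energy, above the separated molecules.

What do the single points give when the basis set changes and the functional stays? The first of them has a barrier of 20.1 kcal/mol at B3LYP-D3(BJ)/6-31G(d)//B3LYP-D3(BJ)/def2-SVP in the gas phase, in electronic energy, above the separated molecules. The second comes to a barrier of 26.9 kcal/mol at B3LYP-D3(BJ)/def2-TZVP//B3LYP-D3(BJ)/def2-SVP in the gas phase, in electronic energy, above the separated molecules.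

And at the levels built on a different functional? One single point yields a barrier of 22.5 kcal/mol at M06-2X/6-31G(d)//B3LYP-D3(BJ)/def2-SVP in the gas phase, in electronic energy, above the separated molecules. Its partner, on another basis set, has a barrier of 26.0 kcal/mol at M06-2X/6-311+G(d,p)//B3LYP-D3(BJ)/def2-SVP in the gas phase, in electronic energy, above the separated molecules. The remaining level gives a barrier of 22.1 kcal/mol at ωB97X-D/def2-SVP//B3LYP-D3(BJ)/def2-SVP in the gas phase, in electronic energy, above the separated molecules.

What separates the two ends of the path? The geometry's own level has a reaction energy of 13.5 kcal/mol at B3LYP-D3(BJ)/def2-SVP in the gas phase, in electronic energy, between the separate, relaxed molecules of the two sides. The single points, in the same sequence, start with a reaction energy of 12.2 kcal/mol at B3LYP-D3(BJ)/6-31G(d)//B3LYP-D3(BJ)/def2-SVP in the gas phase, in electronic energy, between the separate, relaxed molecules of the two sides. Next stands a reaction energy of 19.9 kcal/mol at B3LYP-D3(BJ)/def2-TZVP//B3LYP-D3(BJ)/def2-SVP in the gas phase, in electronic energy, between the separate, relaxed molecules of the two sides. Then comes a reaction energy of 4.8 kcal/mol at M06-2X/6-31G(d)//B3LYP-D3(BJ)/def2-SVP in the gas phase, in electronic energy, between the separate, relaxed molecules of the two sides. After it the calculation has a reaction energy of 10.0 kcal/mol at M06-2X/6-311+G(d,p)//B3LYP-D3(BJ)/def2-SVP in the gas phase, in electronic energy, between the separate, relaxed molecules of the two sides. The sequence closes with a reaction energy of 6.4 kcal/mol at ωB97X-D/def2-SVP//B3LYP-D3(BJ)/def2-SVP in the gas phase, in electronic energy, between the separate, relaxed molecules of the two sides.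

How far does each barrier stand from the one at the geometry's own level? Taking the levels in the same sequence, going from B3LYP-D3(BJ)/def2-SVP to B3LYP-D3(BJ)/6-31G(d)//B3LYP-D3(BJ)/def2-SVP, in electronic energy in the gas phase, lowers the barrier, counted from the separated molecules, by 1.6 kcal/mol. For the next level, going from B3LYP-D3(BJ)/def2-SVP to B3LYP-D3(BJ)/def2-TZVP//B3LYP-D3(BJ)/def2-SVP, in electronic energy in the gas phase, raises the barrier, counted from the separated molecules, by 5.2 kcal/mol. With the different functional, going from B3LYP-D3(BJ)/def2-SVP to M06-2X/6-31G(d)//B3LYP-D3(BJ)/def2-SVP, in electronic energy in the gas phase, moves the barrier, counted from the separated molecules, by 0.8 kcal/mol: the two values count as about the same. On its other basis set, going from B3LYP-D3(BJ)/def2-SVP to M06-2X/6-311+G(d,p)//B3LYP-D3(BJ)/def2-SVP, in electronic energy in the gas phase, raises the barrier, counted from the separated molecules, by 4.3 kcal/mol. Finally, going from B3LYP-D3(BJ)/def2-SVP to ωB97X-D/def2-SVP//B3LYP-D3(BJ)/def2-SVP, in electronic energy in the gas phase, moves the barrier, counted from the separated molecules, by 0.4 kcal/mol: the two values count as about the same.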